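Start with what you can read off the drawings. The amino member is `C[n:2]1[nH][c:8](O)[c:5](N)[c:9]1=[O:4]` and the methyl member is `C[c:5]1[c:8](O)[nH][n:2](C)[c:9]1=[O:4]`. Each is a ring of five atoms in which N2 carries a methyl group, C8 carries a hydroxyl group, and C9 carries the oxygen O4. Where does the varied group sit? On C5, the ring carbon joined to both C8 and C9. C5 itself gets no new partner and gives none up, but it stands next to the two carbons that do.

What has to happen? The labelled reaction of the amino member is `C[n:2]1[nH][c:8](O)[c:5](N)[c:9]1=[O:4]>>C[N:2]1N[C@@:8]1(O)[C:5](N)=[C:9]=[O:4]`. N2-C8 forms, N2-C9 breaks, and a three-membered ring is left with a ketene hanging on it. The reacting atoms make a ring of four atoms at the transition state.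

Now think as a forecaster who saw only the structures. The forecaster mistakenly reasoned that the amino lone pair would feed through C5 into the C9 carbonyl of the reactant, when in fact the lone pair is cross-conjugated with that carbonyl and donates towards C8. On that mistaken premise, it reasoned that a methyl group could not give the reactant that kind of support. The forecaster expected this supposed donation to fade along the path, so the amino transition state should profit from it hardly at all. The methyl group was thought to touch both ends of the path weakly and evenly.

Before any energy, the convention: unless something else is named, an energy here is an electronic energy at ωB97M-V/def2-TZVP on geometries from B3LYP-D3(BJ)/def2-SVP in the gas phase, and a barrier is counted from the minimum at the reactant end of the path. What does the change on C5 do? The calculation gives that the barrier in electronic energy above the minimum at the reactant end of the path at ωB97M-V/def2-TZVP//B3LYP-D3(BJ)/def2-SVP in the gas phase of the amino member lies 1.4 kcal/mol above that of the methyl member. On the order of the two: the blind forecast that the methyl member would have the lower barrier holds: the barrier in electronic energy above the minimum at the reactant end of the path at ωB97M-V/def2-TZVP//B3LYP-D3(BJ)/def2-SVP in the gas phase for the methyl member, 79.6 kcal/mol, is lower than that for the amino member, 81.0 kcal/mol. On its size: the blind forecast of 4.0 kcal/mol for the gap by which the methyl member would lie below the other, both barriers taken in electronic energy above the minimum at the reactant end of the path at ωB97M-V/def2-TZVP//B3LYP-D3(BJ)/def2-SVP in the gas phase, came out 2.6 kcal/mol too large.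

Now the transition states. A word on the measures: the bond orders are of Wiberg's kind, in the IAO basis and the charges are IAO charges, at B3LYP-D3(BJ)/def2-SVP. Take the two bonds at N2: at the transition state of the amino member, N2-C8 and N2-C9 are about equally far along. How evenly do all the bonds change? The calculation finds that the synchronicity at the transition state of the methyl member, 0.91, is smaller than that at the transition state of the amino member, 0.97. As for the place on the path, the transition state is central in both members. Beyond that, the two members are about the same in the mean share of their change in bond order that the two forming and breaking bonds have made and the charge on C8, all at the transition state. And where does the step end? The calculation gives that the reaction energy in electronic energy between the minima at the two ends of the path at ωB97M-V/def2-TZVP//B3LYP-D3(BJ)/def2-SVP in the gas phase for the methyl member, 54.1 kcal/mol, is lower than that for the amino member, 58.0 kcal/mol.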